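`C/[CH:5]=[CH:4]\[CH2:9][O:8]/[CH:2]=[CH:1]/C(N)=O`

A: Start with the ring of six reacting atoms: C1, C2, O8, C9, C4, C5. In `C/[CH:5]=[CH:4]\[CH2:9][O:8]/[CH:2]=[CH:1]/C(N)=O` five of the six links are already there, and the open ends are C1 and C5.
B: And what has to change to reach `C[C@H:5]([CH:4]=[CH2:9])[C@H:1](C(N)=O)[CH:2]=[O:8]`?
A: C1-C5 forms. O8-C9 breaks. C2-O8 rises to a double bond, giving the aldehyde, and C9-C4 rises to a double bond, giving the vinyl group. C1-C2 drops to a single bond. C4-C5 drops to a single bond.
B: Where do the substituents sit?
A: The amide group is on C1 and the methyl group is on C5, the two atoms that become joined. Both are stereocentres in the product.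
B: What shape does the ring take at the saddle point?
A: In the optimised structure it is a boat, with the amide carbonyl group s-cis to the reacting C1-C2 double bond.
B: Then the open questions. How high is the barrier? From which starting point is it counted? What do other levels give on the same geometries?
A: The convention comes before any number: the level is ωB97M-V/def2-TZVP//B3LYP-D3(BJ)/def2-SVP in the gas phase and the energies are given in electronic energy, unless something else is named; a barrier is counted from the reactant at its lowest located minimum.
B: Fine. The height, then?
A: For this saddle point the calculation finds a barrier in electronic energy above the reactant at its lowest located minimum at ωB97M-V/def2-TZVP//B3LYP-D3(BJ)/def2-SVP in the gas phase that comes to 37.6 kcal/mol.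
B: The whole step happens inside one molecule. Is there a second starting point at all?
A: Yes, the end of the path itself, and counting from it yields a barrier in electronic energy above the minimum at the reactant end of the path at ωB97M-V/def2-TZVP//B3LYP-D3(BJ)/def2-SVP in the gas phase that comes to 37.6 kcal/mol.
B: Now keep the geometries and change the level. What comes out?
A: Side by side, the barrier in electronic energy above the reactant at its lowest located minimum in the gas phase, always with the saddle point and the minima on both sides as optimised at B3LYP-D3(BJ)/def2-SVP, comes to 31.3 kcal/mol at B3LYP-D3(BJ)/def2-SVP, 30.3 kcal/mol at B3LYP-D3(BJ)/6-31G(d), 39.4 kcal/mol at M06-2X/def2-TZVP, 35.3 kcal/mol at PBE0-D3(BJ)/def2-SVP and 37.6 kcal/mol at ωB97M-V/def2-TZVP.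
B: And measured against the level of the geometry itself?
A: Two shifts are available; in electronic energy in the gas phase, the change from B3LYP-D3(BJ)/def2-SVP to PBE0-D3(BJ)/def2-SVP//B3LYP-D3(BJ)/def2-SVP raises the barrier, counted from the reactant at its lowest located minimum, by 4.0 kcal/mol.
B: The other one?
A: Here, in electronic energy in the gas phase, the change from B3LYP-D3(BJ)/def2-SVP to M06-2X/def2-TZVP//B3LYP-D3(BJ)/def2-SVP raises the barrier, counted from the reactant at its lowest located minimum, by 8.1 kcal/mol.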